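`CS(=O)(=O)[N:9]=[N+:7]=[N-:6].c1cc([C:3]#[CH:5])co1`

What does exchanging the methylsulfonyl group on N9 of the azide for a pentafluorophenyl group do to this ring-forming step with an alkyne?

Both reactions use the same alkyne, `[CH:5]#[C:3]c1ccoc1`, in which C3 carries the furan ring and C5 carries a hydrogen. Both use the same chain of three nitrogens, N9, N7 and N6, with N7 in the middle. Both join the partners in the same way, and for the methylsulfonyl member the step is drawn as `CS(=O)(=O)[N:9]=[N+:7]=[N-:6].c1cc([C:3]#[CH:5])co1>>CS(=O)(=O)[n:9]1[n:7][n:6][cH:5][c:3]1-c1ccoc1`. Two bonds form, N9-C3 and N6-C5, and the product carries a new ring of five atoms, made up of N9, N7, N6, C5 and C3. The triple bond C3-C5 of the alkyne ends up inside that ring.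

The one difference is the group on N9: compare `CS(=O)(=O)[N:9]=[N+:7]=[N-:6]` with `[N-:6]=[N+:7]=[N:9]c1c(F)c(F)c(F)c(F)c1F`. It stands directly on an atom that takes on a new bond, while N6, the other nitrogen that bonds to the alkyne, lies two bonds away from N9.

Three questions are open. How high is the barrier in each member? Does the transition state differ at N9-C3, beside the varied group, or at N6-C5, at the far end of the nitrogen chain? Where does each step end?

Here the level is ωB97M-V/def2-TZVP//B3LYP-D3(BJ)/def2-SVP in the gas phase, energies are told in electronic energy and a barrier is measured from the separated molecules, save where something else is named. Turning to the energies, going from the methylsulfonyl member to the pentafluorophenyl member lowers the barrier in electronic energy above the separated molecules at ωB97M-V/def2-TZVP//B3LYP-D3(BJ)/def2-SVP in the gas phase by 3.8 kcal/mol, from 20.8 kcal/mol to 17.0 kcal/mol.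

Now the transition state, where the reacting atoms form a ring of five atoms. N9 bears the varied group. The bond to look at is therefore N9-C3, with N6-C5 beside it. In the methylsulfonyl member, N9-C3 at the transition state of the methylsulfonyl member, 2.32 Å, is longer than N6-C5, 2.04 Å. For the pentafluorophenyl member, N6-C5 at the transition state of the pentafluorophenyl member, 2.05 Å, is shorter than N9-C3, 2.33 Å.

How far has each new bond come in the two members? The bond orders are of Wiberg's kind, in the IAO basis, at B3LYP-D3(BJ)/def2-SVP. The two members are about the same in the N9-C3 distance, the N6-C5 distance, the share of its change in bond order that N9-C3 has made and the share of its change in bond order that N6-C5 has made, all at the transition state. As for the place of the saddle point on the path, the transition state is early in both members.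

The step ends in the products `CS(=O)(=O)[n:9]1[n:7][n:6][cH:5][c:3]1-c1ccoc1` and `Fc1c(F)c(F)c(-[n:9]2[n:7][n:6][cH:5][c:3]2-c2ccoc2)c(F)c1F`, each with its group still on N9. For these end points, the reaction energy in electronic energy between the separate, relaxed molecules of the two sides at ωB97M-V/def2-TZVP//B3LYP-D3(BJ)/def2-SVP in the gas phase for the pentafluorophenyl member, -71.1 kcal/mol, is lower than that for the methylsulfonyl member, -64.0 kcal/mol.

One further comparison takes up the two barriers again: the barrier in electronic energy above the separated molecules at B3LYP-D3(BJ)/def2-SVP in the gas phase for the pentafluorophenyl member, 10.6 kcal/mol, is lower than that for the methylsulfonyl member, 13.0 kcal/mol.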